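A diazo compound, whose diazo carbon also carries a methyl ester group and a cyano group, meets acrylamide, a terminal alkene bearing a primary amide group: `COC(=O)[C:1](C#N)=[N+:8]=[N-:4].NC(=O)[CH:6]=[CH2:3]>>COC(=O)[C@:1]1(C#N)[N:8]=[N:4][CH2:3][C@H:6]1C(N)=O`. The product as drawn is a five-membered ring holding a nitrogen-nitrogen double bond. Two bonds form, C1-C6 and N4-C3. In the calculation, the reactant end of the path is one complex in which the two partners lie side by side.

Atom by atom, the IAO charge, at B3LYP-D3(BJ)/def2-SVP, in e at the reactant end of the path, then at the transition state, then at the product end: C1 -0.14, -0.06, 0.01; N8 0.27, 0.10, -0.10; N4 -0.01, -0.01, -0.06; C6 -0.18, -0.18, -0.17; C3 -0.24, -0.25, -0.17.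

N8 is the middle atom of the diazo group, drawn with a formal positive charge between the diazo carbon and the terminal nitrogen. The computed charges show that among the labelled atoms N8 has become more negative by 0.17 e on the way to the transition state, more than any other. Of the whole shift in charge on the labelled atoms the larger part lies after the transition state.

The Wiberg bond orders (IAO basis, at B3LYP-D3(BJ)/def2-SVP) of the bonds that change, again at the reactant end of the path, the transition state and the product end: C1-C6 0.00, 0.31, 0.96; N4-C3 0.00, 0.46, 1.00; C1-N8 1.27, 1.15, 0.89; C6-C3 1.93, 1.45, 0.99; N8-N4 2.48, 2.24, 2.00.

A synchronicity of 1 would mean that the bonds that form or break (C1-C6 and N4-C3) have all gone through the same share of their change in bond order at the transition state; it is 0.83, and the bonds that only change their order are not counted in it. N4-C3 joins the terminal nitrogen of the diazo group to the unsubstituted methylene end of acrylamide. At the saddle point, in the mode that belongs to the single imaginary frequency of 429i cm-1 at the transition state, N4-C3 has the largest share of the stretching of the two forming bonds: 54%.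

In the product ring N8 keeps both of its neighbours, the ring carbon that carries the ester and cyano groups on one side and the other nitrogen on the other side. Reactant end of the path, transition state, product end: in that order, the sum of the Wiberg orders of the changing bonds that end at one atom: N8 (C1-N8 and N8-N4): 3.75, 3.39, 2.89, the transition state's neither the lowest nor the highest of the three by as much as 0.10.

For the ring closure between the diazo group and the alkene carbons, the calculation gives an 18.3 kcal/mol barrier in electronic energy above the separated molecules at ωB97M-V/def2-TZVP//B3LYP-D3(BJ)/def2-SVP in the gas phase.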